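In the reaction `C/[CH:5]=[CH:4]/Br.C[C:9](=[O:6])[O:7][OH:3]>>C[C@H:5]1[C@H:4](Br)[O:3]1.C[C:9]([OH:6])=[O:7]`, which bonds have to be made and broken, what sits at the reacting atoms, and how high is the barrier of the step?

The step drawn here, read from left to right, is an epoxidation of an alkene by a peracid (the Prilezhaev reaction).

The bonds to be made are C5-O3, C4-O3 and H3-O6, and the bonds to be broken are O3-H3 and O3-O7. Three other bonds keep their atoms and change in order: C5-C4 drops to a single bond, O7-C9 rises to a double bond, and C9-O6 drops to a single bond.

The alkene `C/[CH:5]=[CH:4]/Br` has its double bond between C5 and C4. C5 bears a methyl group and a hydrogen, and C4 bears a bromine atom and a hydrogen. As drawn, the methyl group and the bromine stand on opposite sides of the double bond.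

The peracid `C[C:9](=[O:6])[O:7][OH:3]` is peracetic acid. Its chain runs from a methyl group through C9 to O7, then to O3, then to H3, and O6 is the carbonyl oxygen on C9. O3 is the outer oxygen of the peroxide link, and it is the oxygen that passes to the alkene. H3 passes to O6 in the same step, and O7 stays on C9. The carbon-bromine bond and the bonds to both methyl groups stay as drawn.

New in the epoxide `C[C@@H:5]1[O:3][C@H:4]1Br` is a three-membered ring of C5, C4 and O3, with the methyl group still on C5 and the bromine still on C4. New in acetic acid, `C[C:9](=[O:7])[OH:6]`, are the hydroxyl group at O6 and the carbonyl oxygen O7.

Counted from the separated molecules; in this class two molecules meet at the saddle point; all at B3LYP-D3(BJ)/def2-SVP, geometries and harmonic frequencies too, as ideal gases at 298.15 K and 1 atm each. A Gibbs free energy of activation adds to the electronic barrier the changes in zero-point energy, thermal enthalpy and, times minus the temperature, entropy. A correction of +10.8 kcal/mol leads from 14.8 kcal/mol in electronic energy to 25.6 kcal/mol in free energy. Two molecules become one unit at the saddle point, so free motion turns into vibration: the entropy term alone comes to +11.0 kcal/mol. 177 reactions of the class are counted: their median correction is +10.8 kcal/mol, and four of five run from +10.2 kcal/mol to +11.8 kcal/mol; here it lies inside that range. Among these reactions a correction of +10.8 kcal/mol brought the electronic barrier to the one in free energy, within a margin of 1.0 kcal/mol, in at least four cases in five. Here: 25.6 kcal/mol by the sum, 25.6 kcal/mol by the calculation: 0.0 kcal/mol apart, inside the margin.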